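How do I read this step from its structures, and what barrier does it have?

Start with what sits on the reacting atoms as drawn: `COC[N+:2]([B-:4](F)(F)[CH2:3][CH:5]=[CH2:8])=[CH2:9]>>COC[N:2]([B:4](F)F)[CH2:9][CH2:8][CH:5]=[CH2:3]`.

As drawn, from left to right, this step is a transfer of the allyl group from boron to the imine carbon within the adduct of an allylborane with an imine, over a ring of six, giving an aminoborane.

In the reactant, B4 carries two fluorine atoms, the allyl group through its methylene carbon C3, and N2, and it bears the formal negative charge. N2 bears the formal positive charge. Beside B4, it holds a methoxymethyl group and a double bond to C9, a methylene carbon. The allyl group runs from C3 to the methine carbon C5 and on to the methylene end C8, with its double bond drawn between C5 and C8.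

Now take the changes one at a time. C8-C9 forms, joining the methylene end of the allyl group to the imine carbon. C3-B4 breaks. C5-C3 rises to a double bond, C8-C5 drops to a single bond, and N2-C9 drops to a single bond.

The product has no formal charges. Its boron B4 has three neighbours: the two fluorine atoms and N2. The new chain on N2 reads C9, C8, C5, C3, four carbons long.

The barriers told here are electronic energies, all at B3LYP-D3(BJ)/def2-SVP; a barrier is counted from the reactant at its lowest located minimum; no structure was relaxed in a solvent model: each such model acts on the gas-phase geometries as they are. The path computed for this step runs through the boat saddle point. This step's barrier is 11.2 kcal/mol in the gas phase and 13.4 kcal/mol in a conductor-like polarizable continuum model of acetonitrile, a shift of +2.2 kcal/mol with the change of medium. Across the 192 steps counted in this class, this change of medium moves the barrier by +2.0 kcal/mol in the median; +1.1 kcal/mol to +3.1 kcal/mol covers eight of ten steps; this step belongs to those counted and lies within that span. With a further step of the class in view, the barrier in the gas phase plus 2.0 kcal/mol serves as the estimate of the one in the conductor-like model of acetonitrile; the margin on that is 1.1 kcal/mol (so far does the span reach from its median); no error of a continuum model is in that margin, only the spread of the shift; the margin of this class is larger than half of its median shift (1.1 kcal/mol against 2.0 kcal/mol): in eight of ten counted steps the barrier shifts the same way, by +1.1 kcal/mol at one end and +3.1 kcal/mol at the other, so the class gives the direction and not the size. With this step's own numbers the rule reads 11.2 kcal/mol plus 2.0 kcal/mol, or 13.2 kcal/mol, while the conductor-like model of acetonitrile gives 13.4 kcal/mol; the two lie 0.2 kcal/mol apart, inside the margin; the barrier in the gas phase, left as it is, lies 2.2 kcal/mol from the value computed in the conductor-like model of acetonitrile.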